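We start at the methoxy group of `COc1ccc(-n2c[n:4][c:3]3c(s[cH:5][c:6]3-[c:7]3[cH:1]ccc[c:2]3C)c2=O)cc1`, molecule A, and walk along the benzene ring it sits on until we reach the ring nitrogen of a pyrimidinone. That pyrimidinone is fused to a thiophene, and from C6 of the thiophene the bond C6-C7 leads out to a benzene ring carrying a methyl group. Now we walk `CC[O:14][c:13]1ccc(Cl)[cH:9][c:17]1-[c:10]1[c:15]([CH3:18])cc2c(N)nc(N)nc2[cH:16]1`, molecule B: from the ethoxy group to C13, round a benzene ring that also holds a chlorine, on to C17, then across C17-C10 into the benzene half of a quinazoline with its amino groups at the far end. In each the step is a rotation about the bond between two aromatic rings, by way of the flat form. We draw all our numbers from a single place. The source is the neural network potential OrbMol v2.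

What is alike at the moving part: aromatic carbon joined to aromatic carbon, with a methyl group on one flank. What differs there: molecule A pairs a thiophene with a benzene ring, while molecule B pairs a benzene ring with the benzene half of a quinazoline, and an oxygen stands on its flank. Which of the climbs is the higher one?

We take molecule A first, marker on the ring at C7. Around C6-C7 of molecule A, C2 bears a methyl group, C1 bears a hydrogen, C3 belongs to a fused ring and C5 bears a hydrogen. Going through the plane brings C3 of molecule A past C1 and C5 past C2. Where C3 of molecule A passes C1, N4···H1 closes to 2.08 Å at the top. The twist of one ring against the other of molecule A reads 0° at the top, against about 50° at the outset and about 50° at the finish. Gas-phase electronic energy is meant, and barriers count from the starting form. The two minima of molecule A lie 0.0 kcal/mol apart, too little to call one the lower. Reading up to the top, we find a 5.4 kcal/mol barrier for molecule A. Each barrier comes from one starting conformer only.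

Now the marker moves to the quinazoline side. Of the four atoms beside the axis of molecule B, C13 bears an ether oxygen, C9 bears a hydrogen, C15 bears a methyl group and C16 bears a hydrogen. At the top C13 of molecule B faces C16 and C9 faces C15. At the top the torsion angle C13-C17-C10-C15 of molecule B comes to -179°. At the top, where C13 of molecule B meets C16, O14···H16 is down to 1.92 Å. Where C9 of molecule B passes C15, the nearest approach is H9···H18 at 1.89 Å. At the outset the twist about C17-C10 of molecule B is about 70°, at the top 1°, at the finish about 70°. C17-C10 of molecule B is 1.49 Å at the outset, 1.51 Å at the top and 1.49 Å at the finish. The angle C17-C10-C15 of molecule B reads 124° at the top, against 120° at the outset and 120° at the finish. Start and end of molecule B differ by 0.1 kcal/mol and count as level. The board now gives a barrier of 14.9 kcal/mol for molecule B.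

We set the tops side by side. From molecule A to molecule B the barrier goes up by 9.5 kcal/mol. We look back along both drawings, from the methoxy end and from the ethoxy end, with the chlorine and the amino groups in view. More than the nearest groups differs from molecule to molecule. We keep our claim to what stands on the board. One saddle point was located for each molecule, and no further one was sought. A last note on where the numbers come from. The potential was fitted to ωB97M-V/def2-TZVPD.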